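A: What happens to the ring in this step, and how far apart do its barriers lie at two levels of theory?

B: Take the groups on the reacting atoms as drawn in `O=C1O[CH2:2][CH2:4][NH:9]1>>O=C(O[CH3:2])[NH+:9]=[CH-:4]`: C2 is a methylene carbon bonded to the ring oxygen, and its neighbour C4 is a methylene carbon bonded to N9, the ring nitrogen, which carries one hydrogen. What changes in this step is this: a carbon-hydrogen bond forms, a carbon-carbon bond breaks, a carbon-hydrogen bond breaks and a carbon-nitrogen single bond becomes a double bond; the class of this step holds steps that start from one molecule, taken from two public data sets and computed anew, that share one pattern of such changes with it. The class takes in which changing bonds share an atom and leaves out all else in a structure; in size the members go up to 10 non-hydrogen atoms.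

The reactant is a cyclic carbamate, a five-membered ring made up of the carbonyl carbon, the ring oxygen, C2, C4 and N9. The carbonyl carbon is bonded to both of those ring heteroatoms and bears an exocyclic oxygen. H4 is one of the two hydrogens on C4. C4-C2 breaks, which opens the ring between the two methylene carbons. C4-H4 breaks as well, and H4 ends up on C2 through the new bond C2-H4. N9-C4 rises to a double bond. At the saddle point, three of the four named atoms form a ring and the other lies outside it. The product is an open chain in which C2 is a methyl group on the oxygen, C4 is a terminal carbon with one hydrogen and a formal negative charge, and N9 bears a hydrogen and a formal positive charge.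

Geometries from B3LYP-D3(BJ)/def2-SVP; on them electronic energies in the gas phase, barriers from the minimum at the reactant end of the path. From B3LYP/def2-SVP to B3LYP-D3(BJ)/def2-SVP this step's barrier goes from 91.6 kcal/mol to 91.2 kcal/mol: by -0.4 kcal/mol. The 94 steps of its class computed alike show 0.0 kcal/mol in the median for that change, eight of ten between -0.5 kcal/mol and +0.4 kcal/mol: this step lies inside that span. A small median move, 0.0 kcal/mol: the allowance is what to mind; the barrier at B3LYP-D3(BJ)/def2-SVP of a next step computed alike is estimated by its barrier at B3LYP/def2-SVP with the class's median added, give or take 0.5 kcal/mol: in the class itself that held for eight of ten or more of the steps. On this step itself the barrier at B3LYP/def2-SVP lies 0.4 kcal/mol from the one at B3LYP-D3(BJ)/def2-SVP; the median added brings it to 91.6 kcal/mol, 0.4 kcal/mol away: within the allowance. This step is itself among the 94 steps counted.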